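`CC(C)[C:9]#[N+:2][O-:6].C[C:3](C)=[CH2:8]`

Begin with what the drawings show. The dipole `CC(C)[C:9]#[N+:2][O-:6]` has an isopropyl group on C9, and its other end is O6. The alkene partner has a bare methylene end at C8, and all its substituents sit on C3. In the methyl member the alkene is `[CH2:8]=[C:3](C)C`, with two methyl groups on C3; in the fluoro member it is `[CH2:8]=[C:3](C)F`, with one methyl group and a fluorine on C3. Drawn with its labels, the methyl member runs `CC(C)[C:9]#[N+:2][O-:6].C[C:3](C)=[CH2:8]>>CC(C)[C:9]1=[N:2][O:6][C:3](C)(C)[CH2:8]1`. C9-C8 forms, O6-C3 forms, C9-N2 drops to a double bond and C8-C3 drops to a single bond, and a ring of five atoms closes through C9, N2, O6, C3 and C8. So the one group that differs stands directly on an atom that gains a bond.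

What can be said before any energy is at hand? Only what one would expect from these structures. The forecaster reasoned that the filled pi orbital of the alkene would do the main work against the empty orbital of the dipole. It reasoned that two methyl groups on C3 would raise that pi orbital and strengthen the interaction. It reasoned that fluorine would pull the pi orbital down. The forecaster expected a little of the product stabilization in the fluoro member to reach the transition state, and that should keep the difference small. The forecaster concluded that the methyl member would have the lower barrier by a small margin.

What follows is electronic energy at ωB97M-V/def2-TZVP on geometries from B3LYP-D3(BJ)/def2-SVP in the gas phase wherever nothing else is named, with each barrier counted from the separated molecules. The blind forecast that the methyl member would have the lower barrier holds: the barrier in electronic energy above the separated molecules at ωB97M-V/def2-TZVP//B3LYP-D3(BJ)/def2-SVP in the gas phase for the fluoro member, 14.5 kcal/mol, is higher than that for the methyl member, 13.2 kcal/mol. On the size of the gap, the blind forecast of 1.5 kcal/mol for the gap by which the methyl member would lie below the other, both barriers taken in electronic energy above the separated molecules at ωB97M-V/def2-TZVP//B3LYP-D3(BJ)/def2-SVP in the gas phase, came out 0.2 kcal/mol too large, which counts as a hit.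

A sceptic still wants the plain difference between the two members, set down once. The barrier in electronic energy above the separated molecules at ωB97M-V/def2-TZVP//B3LYP-D3(BJ)/def2-SVP in the gas phase of the methyl member lies 1.3 kcal/mol below that of the fluoro member.

The next thing to know is what the two saddle points look like. The bond to inspect is O6-C3, the one that closes on the changed atom. How long is it in each member? The optimised structures have O6-C3 measuring 2.42 Å at the transition state of the methyl member and O6-C3 measuring 2.39 Å at the transition state of the fluoro member.

That leaves C9-C8, which closes on C8, next to the changed atom. To ask how far the bonds have come, a scale is needed: the bond orders are of Wiberg's kind, in the IAO basis, at B3LYP-D3(BJ)/def2-SVP. What do the two members show on that scale and in that distance? The two members are about the same in the C9-C8 distance, the mean share of their change in bond order that the two forming bonds have made and the synchronicity, all at the transition state. And where on the path do these structures stand? The transition state is early in both members.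

Where does the step end, once the ring is closed? The reaction energy in electronic energy between the separate, relaxed molecules of the two sides at ωB97M-V/def2-TZVP//B3LYP-D3(BJ)/def2-SVP in the gas phase for the methyl member, -51.1 kcal/mol, is higher than that for the fluoro member, -57.0 kcal/mol.

A last question is how far the two barriers hang on the method. The barrier in electronic energy above the separated molecules at B3LYP-D3(BJ)/def2-SVP in the gas phase for the methyl member, 8.4 kcal/mol, is lower than that for the fluoro member, 9.8 kcal/mol.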